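`CN(C)[C@H]1C[C@@H:2]2[CH:8]=[CH:5][C@H:1]1[C:6](=O)[O:7]2`

How high is the barrier for this bicyclic compound to give up carbon dioxide, and how much does that number depend on the level of theory?

The bonds that have to break are C1-C6 and C2-O7, in this reaction: `CN(C)[C@H]1C[C@@H:2]2[CH:8]=[CH:5][C@H:1]1[C:6](=O)[O:7]2>>O=[C:6]=[O:7].CN(C)[C@H]1C[CH:2]=[CH:8][CH:5]=[CH:1]1`. Let us read the reactant slowly. A six-membered carbon ring carries a dimethylamino group on the carbon next to C1, and a methylene group links that carbon to C2. The other way round the ring runs through C5 and C8, which share the ring's one double bond. A bridge of C6 and O7 joins C1 to C2, and C6 also carries a carbonyl oxygen. With C1-C6 and C2-O7 gone, C6 leaves with both its oxygens as carbon dioxide, and the ring keeps its six carbons. In the drawn diene, C1-C5 rises to a double bond and C8-C2 rises to a double bond, while C5-C8 drops to a single bond. In the carbon dioxide, O7-C6 rises to a double bond.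

As drawn, from left to right, this step is a retro-Diels-Alder loss of carbon dioxide from the bicyclic adduct of a 2-pyrone and an alkene.

The saddle point and the minima on both sides were optimised at B3LYP-D3(BJ)/def2-SVP in gas phase, and each further level here is a single point on those same structures. Two questions are open. How high does the saddle point stand above the reactant? And how far does that figure differ from one level to the next?

Unless something else is named, barriers are counted from the reactant at its lowest located minimum and given in electronic energy, in the gas phase, at B3LYP-D3(BJ)/def2-SVP. The reactant reaches the saddle point over a 31.4 kcal/mol barrier above the reactant at its lowest located minimum, in electronic energy at B3LYP-D3(BJ)/def2-SVP in the gas phase. The step as a whole carries a reaction energy that comes to -3.4 kcal/mol between the separate, relaxed molecules of the two sides, in electronic energy at B3LYP-D3(BJ)/def2-SVP in the gas phase.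

Now take the other levels in turn, beginning with a change of basis set alone. This single point yields a 31.0 kcal/mol barrier above the reactant at its lowest located minimum, in electronic energy at B3LYP-D3(BJ)/6-31G(d)//B3LYP-D3(BJ)/def2-SVP in the gas phase. For the whole step it yields a reaction energy that comes to -2.0 kcal/mol between the separate, relaxed molecules of the two sides, in electronic energy at B3LYP-D3(BJ)/6-31G(d)//B3LYP-D3(BJ)/def2-SVP in the gas phase. Set beside the starting value, with B3LYP-D3(BJ)/def2-SVP as the reference, B3LYP-D3(BJ)/6-31G(d)//B3LYP-D3(BJ)/def2-SVP moves the barrier, counted from the reactant at its lowest located minimum, by no more than 0.4 kcal/mol, in electronic energy in the gas phase: the two values count as about the same.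

Keep that basis set and change the functional. The saddle point then stands at a 40.3 kcal/mol barrier above the reactant at its lowest located minimum, in electronic energy at M06-2X/6-31G(d)//B3LYP-D3(BJ)/def2-SVP in the gas phase. The two sides of the step are separated by a reaction energy that comes to 3.2 kcal/mol between the separate, relaxed molecules of the two sides, in electronic energy at M06-2X/6-31G(d)//B3LYP-D3(BJ)/def2-SVP in the gas phase. Here with B3LYP-D3(BJ)/def2-SVP as the reference, M06-2X/6-31G(d)//B3LYP-D3(BJ)/def2-SVP gives a barrier, counted from the reactant at its lowest located minimum, that is 8.9 kcal/mol higher, in electronic energy in the gas phase.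

Three levels remain, and all three share one basis set, a different one from those met so far. The first of them brings a 34.9 kcal/mol barrier above the reactant at its lowest located minimum, in electronic energy at PBE0-D3(BJ)/def2-TZVP//B3LYP-D3(BJ)/def2-SVP in the gas phase. Its figure for the whole step is a reaction energy that comes to -0.7 kcal/mol between the separate, relaxed molecules of the two sides, in electronic energy at PBE0-D3(BJ)/def2-TZVP//B3LYP-D3(BJ)/def2-SVP in the gas phase. As a shift, with B3LYP-D3(BJ)/def2-SVP as the reference, PBE0-D3(BJ)/def2-TZVP//B3LYP-D3(BJ)/def2-SVP gives a barrier, counted from the reactant at its lowest located minimum, that is 3.5 kcal/mol higher, in electronic energy in the gas phase.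

The second of the three brings a 36.6 kcal/mol barrier above the reactant at its lowest located minimum, in electronic energy at ωB97X-D/def2-TZVP//B3LYP-D3(BJ)/def2-SVP in the gas phase. Its figure for the whole step is a reaction energy that comes to -5.8 kcal/mol between the separate, relaxed molecules of the two sides, in electronic energy at ωB97X-D/def2-TZVP//B3LYP-D3(BJ)/def2-SVP in the gas phase. As a shift, with B3LYP-D3(BJ)/def2-SVP as the reference, ωB97X-D/def2-TZVP//B3LYP-D3(BJ)/def2-SVP gives a barrier, counted from the reactant at its lowest located minimum, that is 5.2 kcal/mol higher, in electronic energy in the gas phase.

The third brings a 37.8 kcal/mol barrier above the reactant at its lowest located minimum, in electronic energy at ωB97M-V/def2-TZVP//B3LYP-D3(BJ)/def2-SVP in the gas phase. Its figure for the whole step is a reaction energy that comes to -1.7 kcal/mol between the separate, relaxed molecules of the two sides, in electronic energy at ωB97M-V/def2-TZVP//B3LYP-D3(BJ)/def2-SVP in the gas phase. As a shift, with B3LYP-D3(BJ)/def2-SVP as the reference, ωB97M-V/def2-TZVP//B3LYP-D3(BJ)/def2-SVP gives a barrier, counted from the reactant at its lowest located minimum, that is 6.4 kcal/mol higher, in electronic energy in the gas phase.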